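The chloro member: `Cl[C:3]#[N+:9][O-:2].COB(OC)[C:5]#[CH:8]>>COB(OC)[c:5]1[c:3](Cl)[n:9][o:2][cH:8]1`

The methyl member: `C[C:3]#[N+:9][O-:2].COB(OC)[C:5]#[CH:8]>>COB(OC)[c:5]1[c:3](C)[n:9][o:2][cH:8]1`

Each of the two reactions drawn here, read from left to right, is a 1,3-dipolar cycloaddition of a nitrile oxide to an alkyne.

One group separates the two reactions: the substituent on C3, a chlorine atom in the chloro member and a methyl group in the methyl member. Everything else in the drawings is shared. Each member starts from a nitrile oxide, a chain of three atoms, C3, N9 and O2, with a triple bond C3-N9, a positive charge on N9 and a negative charge on O2. The other molecule in both members is dimethyl ethynylboronate, an alkyne with a triple bond C5-C8; C5 carries the boron atom with its two methoxy groups, and C8 carries a hydrogen. Two new bonds form in each member: C3-C5 and O2-C8. The drawings show no bond that breaks outright, and no atom leaves. C3-N9 and C5-C8 are triple bonds on the left of the arrow and ring bonds on the right. The changed group sits directly on C3, an atom of the new bond C3-C5. Each product is a five-membered isoxazole ring of C3, N9, O2, C8 and C5, with the boron group on C5 and the hydrogen on C8.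

The numbers compared are electronic energies at B3LYP-D3(BJ)/def2-SVP; a barrier means, for both members, the height above the separated molecules; which barrier is the lower is said only for gaps over 1.0 kcal/mol; both media use one set of geometries, optimised in the gas phase.

In the gas phase the barrier is 3.4 kcal/mol for the chloro member and 8.3 kcal/mol for the methyl member; between the two lies a gap of 4.9 kcal/mol, the chloro member being the lower.

In a conductor-like polarizable continuum model of toluene the calculation gives 4.6 kcal/mol for the chloro member and 9.6 kcal/mol for the methyl member: the two lie 5.0 kcal/mol apart, and the chloro member has the lower barrier.

Set against the gas phase, the conductor-like model of toluene moves the chloro member's barrier by +1.2 kcal/mol and the methyl member's by +1.3 kcal/mol; the methyl member's barrier less the chloro member's makes a gap of +4.9 kcal/mol before the change and of +5.0 kcal/mol after, a move of 0.1 kcal/mol.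

With 244 pairs of 171 reactions of this class counted, barriers move by 1.1 kcal/mol in the median, gaps by 0.2 kcal/mol, each taken without its sign; in eight of ten pairs the gap moves by 0.5 kcal/mol at most; taken over the 130 pairs whose gap is called in the gas phase: the same order in the conductor-like model of toluene in 116, the other order in none, too close to call in 14; this pair is one of those counted.

Where a further pair of the class comes in, the gap in the gas phase stands for the gap in the conductor-like model of toluene, give or take 0.5 kcal/mol in eight cases of ten; a single barrier is another matter: its median move, 1.1 kcal/mol, is at least twice the gap's, 0.2 kcal/mol; these numbers leave aside how near the continuum model comes to the truth.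

For this pair the gap's move is 0.1 kcal/mol: within the 0.5 kcal/mol that covers eight cases of ten; the chloro member has the lower barrier in the gas phase and in the conductor-like model of toluene alike: the order holds.

How often such an estimate holds was counted on some computed cases of the class; for further cases it may hold less often.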